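Student: How high is the barrier of this step, when one saddle point can be quoted as several numbers?

Tutor: Let us begin with the drawing: `C[C:6]([CH:7]=[CH2:4])=[CH2:2].N#Cc1cccc([CH:8]=[O:1])c1>>C[C:6]1=[CH:7][CH2:4][O:1][C@H:8](c2cccc(C#N)c2)[CH2:2]1`. On the left, C6 carries a methyl group and sits next to the methylene end C2. C7 carries a hydrogen and sits next to the other methylene end, C4. In the second molecule, C8 carries the aldehyde oxygen O1 and an aryl ring, and that ring bears a cyano group. On the right, C2-C8 is a new bond and C4-O1 is a new bond. C6-C7 rises to a double bond, while C2-C6, C7-C4 and C8-O1 each drop to a single bond. The product ring holds six atoms. As drawn, from left to right, this step is a hetero-Diels-Alder reaction of a diene with a heterodienophile.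

A forecaster once saw these structures with no numbers at hand. The forecaster reasoned that a carbon-oxygen double bond would be a poor partner for a plain hydrocarbon diene without a catalyst. It thought the cyano group would help somewhat by making C8 more electrophilic. It argued that the methyl group would raise the donor orbital of the diene. The forecaster reasoned that a carbon-carbon pi bond and a carbon-oxygen pi bond would become two sigma bonds. It expected the step to release energy, and it expected less release than for an all-carbon ring closure.

Now to your question, which starts with what we agree to count. Unless the sentence names something else, read every energy as electronic energy at ωB97M-V/def2-TZVP on geometries from B3LYP-D3(BJ)/def2-SVP in the gas phase and every barrier as measured from the separated molecules. This step's numbers are for its exo transition state, which lies above the endo one. For this step the calculation gives a barrier of 25.2 kcal/mol above the separated molecules, in electronic energy at ωB97M-V/def2-TZVP//B3LYP-D3(BJ)/def2-SVP in the gas phase. The blind forecast of 28.0 kcal/mol for the barrier in electronic energy above the separated molecules at ωB97M-V/def2-TZVP//B3LYP-D3(BJ)/def2-SVP in the gas phase came out 2.8 kcal/mol too high.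

The same structures can also be scored by other methods. Level after level on the same structures (the saddle point and the minima on both sides, from B3LYP-D3(BJ)/def2-SVP), the barrier in electronic energy above the separated molecules in the gas phase reads 19.9 kcal/mol at B3LYP-D3(BJ)/def2-SVP, 22.1 kcal/mol at M06-2X/6-31G(d), 19.9 kcal/mol at PBE0-D3(BJ)/def2-TZVP and 25.2 kcal/mol at ωB97M-V/def2-TZVP. Shift by shift, in electronic energy in the gas phase, the change from B3LYP-D3(BJ)/def2-SVP to M06-2X/6-31G(d)//B3LYP-D3(BJ)/def2-SVP raises the barrier, counted from the separated molecules, by 2.2 kcal/mol. In the second comparison, in electronic energy in the gas phase, the change from B3LYP-D3(BJ)/def2-SVP to PBE0-D3(BJ)/def2-TZVP//B3LYP-D3(BJ)/def2-SVP moves the barrier, counted from the separated molecules, by 0.0 kcal/mol: the two values count as about the same.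

Where does the step lead? The step shows a reaction energy of -20.7 kcal/mol between the minima at the two ends of the path, in electronic energy at B3LYP-D3(BJ)/def2-SVP in the gas phase. It also shows a reaction energy of -23.7 kcal/mol between the minima at the two ends of the path, in electronic energy at ωB97M-V/def2-TZVP//B3LYP-D3(BJ)/def2-SVP in the gas phase. The calculation adds a reaction energy of -26.4 kcal/mol between the separate, relaxed molecules of the two sides, in electronic energy at ωB97M-V/def2-TZVP//B3LYP-D3(BJ)/def2-SVP in the gas phase. The blind forecast of -15.0 kcal/mol for the reaction energy in electronic energy between the separate, relaxed molecules of the two sides at ωB97M-V/def2-TZVP//B3LYP-D3(BJ)/def2-SVP in the gas phase came out 11.4 kcal/mol too high.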